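`C[C:1]1=[C:2](C(=O)C(F)(F)F)[C@@H:6]2CC[C@H:4]1[C:7]2=[O:9]>>C[C:1]1=[CH:4]CC[CH:6]=[C:2]1C(=O)C(F)(F)F.[C-:7]#[O+:9]`

`C[C:1]1=[C:2](c2cccc(F)c2)[C@@H:6]2CC[C@H:4]1[C:7]2=[O:9]>>C[C:1]1=[CH:4]CC[CH:6]=[C:2]1c1cccc(F)c1.[C-:7]#[O+:9]`

One class holds both reactions shown: taken from left to right as drawn, either one is a cheletropic loss of carbon monoxide from a cyclic ketone to a diene.

One group separates the two structures: the trifluoroacetyl member carries a trifluoroacetyl group on C2, and the 3-fluorophenyl member carries a 3-fluorophenyl group there. The left-hand side of each reaction holds one molecule, a bridged bicyclic ketone with a six-membered carbon ring. C7, the ketone carbon, is bonded to both C4 and C6 and forms a one-atom bridge across that ring. The right-hand side holds two molecules: a six-membered ring with two double bonds, and carbon monoxide. The bonds that are gone are C6-C7 and C4-C7, the two single bonds to the bridge. C2-C1 drops to a single bond. C6-C2 rises to a double bond, and so does C1-C4. C7-O9, a double bond on the left-hand side, is the triple bond of carbon monoxide on the right-hand side. In both members the changed group stands directly on C2, an atom whose bonds change. On the left-hand side, C2 is one end of the C2-C1 double bond and lies next to C6, whose bond to C7 breaks. On the right-hand side the group is still on C2, which is now one end of the C6-C2 double bond and is joined to C1 by a single bond.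

Which member has the lower, that is the more negative, reaction energy is said only for differences above 1.0 kcal/mol; for both members the reaction energy is taken between the separate, relaxed molecules of the two sides, right-hand side less left-hand side; the level B3LYP-D3(BJ)/def2-SVP and the gas phase are common to the four reaction energies; structures are not part of the comparison: reactants and products are those of B3LYP-D3(BJ)/def2-SVP, and so are the harmonic frequencies; each free energy is that of ideal gases at 1 atm and 298.15 K; where one molecule becomes two, vibration is traded for the free motion of a further molecule, and the entropy so gained puts the reaction energy in free energy below the electronic one. In electronic energy, 15.3 kcal/mol is computed as the reaction energy of the trifluoroacetyl member, 14.1 kcal/mol as that of the 3-fluorophenyl member; the difference comes to 1.2 kcal/mol, and the lower value belongs to the 3-fluorophenyl member. The trifluoroacetyl member's reaction energy in free energy amounts to 0.6 kcal/mol, the 3-fluorophenyl member's to -1.0 kcal/mol; the two differ by 1.6 kcal/mol, with the 3-fluorophenyl member the lower. The 3-fluorophenyl member's reaction energy less the trifluoroacetyl member's equals the energy of an exchange on paper, in which the 3-fluorophenyl member's reaction runs forwards and the trifluoroacetyl member's backwards. As the kind of energy changes, the trifluoroacetyl member's reaction energy shifts by -14.7 kcal/mol, the 3-fluorophenyl member's by -15.1 kcal/mol: the difference goes from -1.2 kcal/mol to -1.6 kcal/mol, a change of 0.4 kcal/mol. Within the class (320 counted pairs from 264 reactions), a reaction energy shifts by 14.8 kcal/mol in the median, a difference by 0.3 kcal/mol (sizes only); eight in ten differences change by 0.7 kcal/mol at most; a lower member is named in electronic energy in 192 pairs; in free energy that member stays lower in 163, gives way in none, and the call is too close in 29; the pairs counted for the class include this pair. For a pair of the class that was not counted, take the difference in free energy to be its value in electronic energy: within 0.7 kcal/mol of that value eight times out of ten; of the 192 ranked pairs the ranking survives in 163; a difference changes by 0.3 kcal/mol in the median, a reaction energy on its own shifts by 14.8 kcal/mol: at least twice as much; agreement between the two settings is counted; the accuracy of the harmonic treatment is a separate matter. This pair: a change of 0.4 kcal/mol in the difference, within the 0.7 kcal/mol that covers eight pairs in ten; and the 3-fluorophenyl member keeps the lower reaction energy from electronic energy to free energy.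

How often such an estimate holds was counted on some computed cases of the class; for further cases it may hold less often.

With the geometries unchanged, a better level, ωB97M-V/def2-TZVP, gives electronic reaction energies of +10.8 kcal/mol for the trifluoroacetyl member and +10.1 kcal/mol for the 3-fluorophenyl member. In free energy that makes -3.9 kcal/mol for the trifluoroacetyl member, which is downhill, not uphill.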